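At the reactant end of the path every bond is still as drawn on the left of this scheme: `[CH:8]#[N+:9][NH-:7].CN(C)C(=O)[CH:4]=[C:5](C)C>>CN(C)C(=O)[C@H:4]1[NH:7][N:9]=[CH:8][C:5]1(C)C`

The step drawn here, read from left to right, is a 1,3-dipolar cycloaddition of a nitrile imine to an alkene.

On the left, C8 carries one hydrogen and a triple bond to N9, which bears the plus charge. N9 is joined to N7, which bears the minus charge and one hydrogen. In the alkene, C4 carries one hydrogen and the dimethylamide group, and C5 carries two methyl groups and no hydrogen. The atoms C8, N9 and N7 form a chain of three, and the alkene adds C4 and C5. Comparing the two sides, two bonds form, C8-C5 and N7-C4, so a ring of five atoms closes through C4, C5, C8, N9 and N7. The drawing fixes which end goes where: C8 goes to C5, and N7 goes to C4. C5-C4 drops to a single bond. C8-N9, a triple bond on the left, is a double bond on the right. Every hydrogen stays where it is: C8, N7 and C4 each keep theirs, both methyl groups stay on C5, and the dimethylamide group stays on C4.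

For someone planning this ring closure, the open points are how high the climb is and where its top lies. The setting, unless another is named: electronic energy, B3LYP-D3(BJ)/def2-SVP, the gas phase, with a barrier measured from the complex of the two partners. The bond orders are of Wiberg's kind, in the IAO basis.

Take the atoms that have to meet, C8 with C5 and N7 with C4. In the calculation, the point at 25% of the stretch of the path in which the bonds change has an electronic energy at B3LYP-D3(BJ)/def2-SVP in the gas phase of 15.4 kcal/mol above the complex of the two partners, with 2.26 Å for C8-C5 (bond order 0.24), 2.56 Å for N7-C4 (0.15).

Where does the transition state lie? The transition state is reached at 31% of the stretch of the path in which the bonds change. How far have the two forming bonds come there? The two forming bonds have made 27% of their change in bond order at the transition state, on average: by that measure (under 40% early, over 60% late) it is early; where it lies on the way, in per cent of the stretch, is another measure.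

How high is the climb to it? The calculation puts it at a barrier of 15.8 kcal/mol above the complex of the two partners, in electronic energy at B3LYP-D3(BJ)/def2-SVP in the gas phase. With the second method the climb comes out as a barrier of 16.4 kcal/mol above the complex of the two partners, in electronic energy at ωB97M-V/def2-TZVP//B3LYP-D3(BJ)/def2-SVP in the gas phase. The path runs in one stage.

On the far side of the transition state, look again at C8-C5 and N7-C4. Here, the point at 77% of the stretch of the path in which the bonds change has an electronic energy at B3LYP-D3(BJ)/def2-SVP in the gas phase of 13.5 kcal/mol below the complex of the two partners, with 1.58 Å for C8-C5 (bond order 0.91), 2.02 Å for N7-C4 (0.70).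

The path goes on beyond the point at 77% of that stretch: the energy there is still 33.5 kcal/mol above the minimum at the product end of the path. The whole step comes with a reaction energy that comes to -47.0 kcal/mol between the minima at the two ends of the path, in electronic energy at B3LYP-D3(BJ)/def2-SVP in the gas phase. This step's reaction energy is better taken from ωB97M-V/def2-TZVP, which on the same geometries gives -56.8 kcal/mol.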